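Which bonds change in `CC(C)OC[C@@:7]1([O:4]C)[N:3]=[N:8]1>>CC(C)OC[C:7][O:4]C.[N:3]#[N:8]`, and what does the calculation say of its barrier?

C7-N3 and C7-N8 are the two bonds that have to break, and no bond forms between atoms that were apart. As drawn, from left to right, this step is a loss of dinitrogen from a diazirine to a carbene.

Let us read the reactant piece by piece. It holds a three-membered ring of one carbon and two nitrogens. C7 is that carbon, and N3 and N8 are the two nitrogens, joined to each other by a double bond. C7 has four bonds: one to each nitrogen, one to O4, and one to a methylene carbon outside the ring. O4 carries a methyl group, so C7 bears a methoxy group. The methylene carbon is bonded to a second ether oxygen, and that oxygen carries an isopropyl group. None of the atoms in this side chain has a label, and none of its bonds stands among those that change. Every atom in the drawing is free of formal charge.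

Now the change itself. Both breaking bonds belong to C7, and the ring opens at that carbon. N3 and N8 leave as one molecule, `[N:3]#[N:8]`, and N3-N8 rises from a double to a triple bond. In the other product, `C[O:4][C:7]COC(C)C`, C7 is the carbene carbon: it bears two bonds, one to O4 and one to the methylene carbon.

Gas phase, electronic energies, barriers from the reactant at its lowest located minimum; the geometries come from B3LYP-D3(BJ)/def2-SVP. 25.3 kcal/mol at B3LYP-D3(BJ)/def2-SVP, 21.9 kcal/mol at B3LYP-D3(BJ)/def2-TZVP: this step's barrier moves by -3.4 kcal/mol between the two. Its class, 56 steps computed alike, has a median of -4.4 kcal/mol for that change, with eight of ten from -5.3 kcal/mol to -3.3 kcal/mol: this step lies inside that span. For a next step of this class computed alike: add the class's median to the barrier at B3LYP-D3(BJ)/def2-SVP and allow for 1.1 kcal/mol: in eight of ten or more of these steps the sum lay that near the barrier at B3LYP-D3(BJ)/def2-TZVP. This step's own sum, 20.9 kcal/mol, misses its barrier at B3LYP-D3(BJ)/def2-TZVP by 1.0 kcal/mol: within the allowance; with nothing added the two barriers lie 3.4 kcal/mol apart; this step is itself among the 56 steps counted.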